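The question is which bonds change in the step `c1ccc([N-:5][N+:4]#[CH:1])cc1.C[CH:6]=[O:3]>>C[C@@H:6]1[N:5](c2ccccc2)[N:4]=[CH:1][O:3]1`, between which labelled atoms, and what sits at those atoms. A phenyl group sits on N5, which carries a formal negative charge, and N5 is bonded to N4, which carries a formal positive charge. N4 is joined by a triple bond to C1, and C1 bears one hydrogen atom. In the aldehyde, C6 bears a methyl group and a hydrogen atom and is joined by a double bond to O3. The step drawn here, read from left to right, is a 1,3-dipolar cycloaddition of a nitrile imine to a carbonyl group. Two bonds form: C1-O3 and N5-C6. O3-C6 drops to a single bond. C1-N4, drawn triple on the left, is drawn double on the right. The product is a neutral five-membered ring, running C1, O3, C6, N5, N4, with the formal charges of N4 and N5 gone. C6 is now a stereocentre, drawn in one configuration, with the methyl group, a hydrogen atom, O3 and N5 as its four partners. One level serves throughout, B3LYP-D3(BJ)/def2-SVP, and the energies are electronic; nothing was optimised in a solvent model: the gas-phase geometries are kept, and the energy in such a model is computed on them as they are; as its zero a barrier has the separated molecules. From the gas phase to a conductor-like polarizable continuum model of acetonitrile this step's barrier goes from 3.7 kcal/mol to 6.3 kcal/mol: a change of +2.6 kcal/mol. Across the 54 steps counted in this class, the same change of medium shifts the barrier by +2.9 kcal/mol in the median, and by +1.8 kcal/mol to +4.0 kcal/mol in eight of ten; this step is one of the counted; it lies within that span. Where a further step of this class comes in, the barrier in the gas phase plus 2.9 kcal/mol serves as the estimate of the one in the conductor-like model of acetonitrile; the margin that goes with the estimate is 1.1 kcal/mol, the span's greatest distance from the median; that margin is on the change of medium alone. On the present step 3.7 kcal/mol plus 2.9 kcal/mol comes out at 6.6 kcal/mol; computed in the conductor-like model of acetonitrile, the barrier is 6.3 kcal/mol; the gap, 0.3 kcal/mol, lies inside the margin; with nothing added the gap would be 2.6 kcal/mol.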